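The drawing comes first, and nothing else is taken on trust: `CC[C:2](=[CH2:5])[CH2:1][S@+:3](C)[CH-:9]C(=O)OC>>CC[C:2]([CH2:5][C@@H:9](C(=O)OC)[S:3]C)=[CH2:1]`. Read the left side atom by atom. S3 carries the formal positive charge and holds three carbons: a methyl group, the methylene C1 and C9. Next to it, C9 carries the formal negative charge, one hydrogen and the ester group. On the other side of S3, C1 is joined to C2, and C2 bears an ethyl group and a double bond to the methylene end C5.

Then the right side. C9 now holds the ester group, one hydrogen, the sulfur with its methyl group, and C5, while C2 keeps its ethyl group and C1 has become a methylene end. S3 has lost its formal charge, and so has C9. Two drawn bonds are at stake: C5-C9 forms and C1-S3 breaks. On the carbon chain, C2-C1 rises to a double bond and C5-C2 drops to a single bond.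

The step drawn here, read from left to right, is a [2,3]-sigmatropic rearrangement of an allylic sulfonium or ammonium ylide.

Some terms need pinning down before any number is allowed in. Unless something else is named, an energy here is an electronic energy at B3LYP-D3(BJ)/def2-SVP in the gas phase and a barrier is counted from the minimum at the reactant end of the path. The charges are IAO charges and the bond orders are of Wiberg's kind, in the IAO basis.

Where on the path does the transition state lie? The transition state is reached at 45% of the stretch of the path in which the bonds change. Test that at the atoms: what do C5-C9 and C1-S3 look like at that place? At 45% of the stretch of the path in which the bonds change, the electronic energy at B3LYP-D3(BJ)/def2-SVP in the gas phase is 8.6 kcal/mol above the minimum at the reactant end of the path, with C5-C9 at 2.61 Å (bond order 0.22), C1-S3 at 2.43 Å (0.36).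

How high is that barrier, at each of the two levels in hand? The climb comes to an 8.6 kcal/mol barrier in electronic energy above the minimum at the reactant end of the path at B3LYP-D3(BJ)/def2-SVP in the gas phase. Beside it stands an 18.2 kcal/mol barrier in electronic energy above the minimum at the reactant end of the path at ωB97M-V/def2-TZVP//B3LYP-D3(BJ)/def2-SVP in the gas phase.

Does that make the transition state early or late, and by what measure? Early or late is judged here by the bond orders: on average the two forming and breaking bonds have come 38% of their way at the transition state (early under 40%, late over 60%), which makes it early; the place on the way, in per cent of the stretch, is a second measure.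

Do C1-S3 and C5-C9 change together, or one after the other? Along the path C1-S3 changes before C5-C9. Where is C1-S3 half changed? C1-S3 is half changed at 40% of the stretch of the path in which the bonds change. And C5-C9? C5-C9 is half changed at 67% of that stretch.

Take C5-C9 and C1-S3 once more: how do they stand where the stretch closes? At 100% of the stretch of the path in which the bonds change, the electronic energy at B3LYP-D3(BJ)/def2-SVP in the gas phase is 19.3 kcal/mol below the minimum at the reactant end of the path, with C5-C9 at 1.60 Å (bond order 0.92), C1-S3 at 2.90 Å (0.03). At 100% of that stretch the path is not yet at its end: the energy there lies 16.2 kcal/mol above the minimum at the product end of the path. The calculation finds a reaction energy that comes to -35.5 kcal/mol in electronic energy between the minima at the two ends of the path at B3LYP-D3(BJ)/def2-SVP in the gas phase.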